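The forecaster in this case worked from the drawing alone: it saw the structures, the bonds that change, the level and the medium, and it saw no number of the calculation. It had no energy, no length and no charge to lean on. The reaction as drawn is `CC(=O)[C:3]([C:8](C)=[O:5])=[C:9]=[O:10].C1C[C:4](=[O:2])C1>>CC(=O)[C:3]1=[C:8](C)[O:5][C:4]2(CCC2)[O:2][C:9]1=[O:10]`. As drawn, from left to right, this step is a [4+2] cycloaddition of an alpha-oxoketene with a carbonyl compound to a 1,3-dioxin-4-one. Partner A is `CC(=O)[C:3](=[C:9]=[O:10])[C:8](C)=[O:5]`, which bears C3, O5, C8, C9 and O10, and partner B is `[O:2]=[C:4]1CCC1`, which bears O2 and C4.

On partner A, C3 carries two acetyl groups and the ketene carbon C9, which is double bonded to O10. O5 is the carbonyl oxygen of the acetyl group that holds C8. Partner B is a ketone in a four-membered ring. Its carbonyl carbon is C4 and its oxygen is O2. Two bonds form, O5-C4 and C9-O2. The product holds a six-membered ring, and that ring runs through C3, C8, O5, C4, O2 and C9. The spiro carbon C4 belongs to both rings of the product. In the drawn product C8-C3 rises to a double bond, and O5-C8, C3-C9 and C4-O2 each drop to a single bond. The other acetyl group on C3 stays as it is.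

The forecaster reasoned that C9 would be strongly electrophilic, with O10 and the acyl groups on C3 drawing density away from it. It expected O2 to attack this carbon readily and C9-O2 to be well along at the transition state. The forecaster judged O5 a weak nucleophile of enolic type, and it expected O5-C4 to be only loosely formed at that point. The forecaster thought that the four-membered ring would make C4 unusually electrophilic, and that this would lower the barrier and shorten the O5-C4 distance. The forecaster concluded that the average of one advanced bond and one lagging bond should be a central transition state. The forecaster also guessed a value for the barrier and a distance for each forming bond.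

The optimised saddle point has a single imaginary frequency of 145i cm-1, and the first question is its height. Energies are given in electronic energy at M06-2X/def2-TZVP//B3LYP-D3(BJ)/def2-SVP in the gas phase, unless something else is named, and a barrier is counted from the complex of the two partners. With the saddle point and the minima on both sides kept as optimised at B3LYP-D3(BJ)/def2-SVP, the barrier in electronic energy above the complex of the two partners in the gas phase comes to 9.1 kcal/mol at B3LYP-D3(BJ)/def2-SVP, 11.7 kcal/mol at B3LYP-D3(BJ)/def2-TZVP, 7.9 kcal/mol at PBE0-D3(BJ)/def2-SVP, 12.1 kcal/mol at ωB97M-V/def2-TZVP and 12.7 kcal/mol at M06-2X/def2-TZVP. The blind forecast of 17.0 kcal/mol for the barrier in electronic energy above the complex of the two partners at M06-2X/def2-TZVP//B3LYP-D3(BJ)/def2-SVP in the gas phase came out 4.3 kcal/mol too high. For the step from end to end there is a reaction energy of -22.0 kcal/mol in electronic energy between the minima at the two ends of the path at M06-2X/def2-TZVP//B3LYP-D3(BJ)/def2-SVP in the gas phase.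

The partners pay for the saddle-point geometry separately. One cost is 17.3 kcal/mol of electronic energy to distort partner A into its transition-state shape at B3LYP-D3(BJ)/def2-SVP in the gas phase. The other is 2.1 kcal/mol of electronic energy to distort partner B into its transition-state shape at B3LYP-D3(BJ)/def2-SVP in the gas phase. Set against these stands an electronic interaction energy of -20.3 kcal/mol between the two distorted partners at the transition state at B3LYP-D3(BJ)/def2-SVP in the gas phase.

The geometry comes next, beginning with the bond to the ketene carbon. The structure shows C9-O2 measuring 1.93 Å at the transition state. The forecast of 1.85 Å for C9-O2 came out 0.08 Å too short, which counts as a hit. In the product ring one finds C9-O2 measuring 1.38 Å at the product end of the path. The bond from the acetyl oxygen has a distance of its own, and the saddle point shows O5-C4 measuring 2.27 Å at the transition state. The forecast of 2.25 Å for O5-C4 came out 0.02 Å too short, which counts as a hit. The closed ring carries O5-C4 measuring 1.43 Å at the product end of the path.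

That leaves the electrons. The gap from the HOMO of partner A to the LUMO of partner B at B3LYP-D3(BJ)/def2-SVP, 6.5 eV, is larger than the gap from the HOMO of partner B to the LUMO of partner A at B3LYP-D3(BJ)/def2-SVP, 4.7 eV. The bond orders are of Wiberg's kind, in the IAO basis and the charges are IAO charges, at B3LYP-D3(BJ)/def2-SVP. In these terms, partner B has given up 0.17 e of charge at the transition state, and partner A has taken up 0.17 e of charge at the transition state. Inside partner A the saddle point has a C8-C3 bond order of 1.10 at the transition state and a C3-C9 bond order of 1.39. Partner B shows a C4-O2 bond order of 1.66. Of the forming bonds, the structure has a C9-O2 bond order of 0.32 and an O5-C4 bond order of 0.12. The two forming bonds have made 22% of their change in bond order on average. The position of the transition state along the path is the remaining question. The blind forecast that the transition state would be central does not hold: the transition state is early.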